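`O=[N+]([O-])/[CH:8]=[CH:9]/[O:1][CH2:4][CH:3]=[CH2:7]>>O=[N+]([O-])[C@H:8]([CH2:7][CH:3]=[CH2:4])[CH:9]=[O:1]` Of the bond between the ether oxygen and the allyl methylene carbon and the bond between the terminal alkene carbon and the carbon that bears the nitro group, which has come furthest at the transition state? As drawn, the reactant is an allyl ether of a vinyl group that carries a nitro group at its outer carbon, and the product is an aldehyde with the nitro group and an allyl chain on the carbon beside the carbonyl group. C8-C7 forms and O1-C4 breaks, and the reacting atoms close a ring of six atoms, a boat, at the transition state.

The Wiberg bond orders (IAO basis, at B3LYP-D3(BJ)/def2-SVP) of the bonds that change, each at the reactant end of the path, at the transition state and at the product end: C8-C7 0.00, 0.27, 0.98; O1-C4 0.92, 0.36, 0.01; C9-O1 1.17, 1.49, 1.96; C4-C3 1.02, 1.42, 1.97; C8-C9 1.69, 1.39, 0.95; C3-C7 1.97, 1.54, 1.03. O1-C4 joins the ether oxygen to the allyl methylene group, and C8-C7 joins the alkene terminus of the allyl group to the nitro-bearing carbon; of the bonds that form or break, O1-C4, which breaks, has come furthest at the transition state, 61% of its change in bond order, and C8-C7, which forms, least, 28%. Over the bonds that form or break (C8-C7 and O1-C4), and not over those that only change their order, the synchronicity at the transition state comes to 0.62; at 1 all of them would have gone through the same share of their change in bond order.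

Again reactant end, transition state, product end of the path: the labelled atoms' IAO charges, at B3LYP-D3(BJ)/def2-SVP, in e: C8 -0.21, -0.17, -0.09; C9 0.12, 0.17, 0.26; O1 -0.29, -0.40, -0.34; C4 -0.05, -0.10, -0.29; C3 -0.14, -0.17, -0.13; C7 -0.27, -0.19, -0.24. O1 is the ether oxygen of the reactant, placed between the vinyl carbon C9 and the methylene carbon C4, and it is the carbonyl oxygen of the aldehyde in the product; among the labelled atoms O1 has become more negative by 0.11 e on the way to the transition state, more than any other. The Wiberg orders of an atom's own changing bonds, summed at the reactant end of the path, then at the transition state, then at the product end: O1 (O1-C4 and C9-O1): 2.09, 1.85, 1.97, with its lowest value at the transition state. For the passage of the allyl group from oxygen to the nitro-bearing carbon the calculation gives a barrier of 36.7 kcal/mol in electronic energy above the reactant at its lowest located minimum at ωB97M-V/def2-TZVP//B3LYP-D3(BJ)/def2-SVP in the gas phase.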